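`CC(=O)OC[N+:3]([BH-:5](C)C)=[CH2:7]>>CC(=O)OC[N:3]([B:5](C)C)[CH3:7]`

`C[BH-:5](C)[N+:3](C1OCCO1)=[CH2:7]>>C[B:5](C)[N:3](C1OCCO1)[CH3:7]`

Read from left to right, both reactions drawn here are of one class: each is a hydride shift from boron to carbon in the Lewis adduct of a borane and an imine.

The single change between the two structures is the group on N3: acetoxymethyl in the acetoxymethyl member, 1,3-dioxolan-2-yl in the 1,3-dioxolan-2-yl member. In the acetoxymethyl member, a methylene carbon links N3 to the oxygen of an acetate ester. In the 1,3-dioxolan-2-yl member, N3 carries a ring carbon that stands between two oxygens. That ring has five atoms, two oxygens and three carbons. Everything else in the drawings is the same. In each starting molecule, B5 carries two methyl groups and H5, and N3 carries the varied group and a double bond to the methylene carbon C7. N3 bears the formal plus charge and B5 the formal minus charge. Both members undergo the same bond changes: H5-C7 forms, B5-H5 breaks, and C7-N3 drops to a single bond. The varied group sits directly on N3, an atom at one end of C7-N3. Each product has no formal charges: C7 is now a methyl group on N3, B5 has three bonds, to its two methyl groups and N3, and N3 still carries the varied group.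

At 1.0 kcal/mol or less a gap counts as too close to call; the zero of both barriers is the reactant at its lowest located minimum; the energies in both media rest on the geometries optimised in the gas phase; all barriers here are electronic energies from one level, B3LYP-D3(BJ)/def2-SVP.

In the gas phase the calculation gives 25.4 kcal/mol for the acetoxymethyl member and 24.8 kcal/mol for the 1,3-dioxolan-2-yl member: 0.6 kcal/mol apart, and so too close to call.

For the acetoxymethyl member the barrier in a conductor-like polarizable continuum model of acetonitrile is 28.8 kcal/mol, for the 1,3-dioxolan-2-yl member it is 27.7 kcal/mol, a gap of 1.1 kcal/mol with the 1,3-dioxolan-2-yl member as the lower.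

The change from the gas phase to the conductor-like model of acetonitrile moves the acetoxymethyl member's barrier by +3.4 kcal/mol and the 1,3-dioxolan-2-yl member's by +2.9 kcal/mol; taken as the 1,3-dioxolan-2-yl member's barrier less the acetoxymethyl member's, the gap is -0.6 kcal/mol in the gas phase and -1.1 kcal/mol in the conductor-like model of acetonitrile, a move of 0.5 kcal/mol.

Taking the counted pairs of the class together, 115 pairs of 80 reactions, a barrier's move has a median size of 2.7 kcal/mol, a gap's move one of 0.5 kcal/mol, and eight of ten gaps move by no more than 1.0 kcal/mol; the order that is called in the gas phase, in 75 pairs, stands in the conductor-like model of acetonitrile in 65, is turned round in none and is too close to call in 10; this pair is among those counted.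

As for a further pair of this class, the gap in the gas phase stands for the gap in the conductor-like model of acetonitrile, give or take 1.0 kcal/mol in eight cases of ten; against a gap's 0.5 kcal/mol, a barrier's own median move is 2.7 kcal/mol: twice as much or more; these numbers are on the change of medium alone, not on how true the continuum model is.

With 0.5 kcal/mol, the move of this pair's gap lies within the 1.0 kcal/mol that eight of ten keep; the order of the two is too close to call in the gas phase and called in the conductor-like model of acetonitrile, with the 1,3-dioxolan-2-yl member the lower.

How often such an estimate holds was counted on some computed cases of the class; for further cases it may hold less often.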